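Let us start with what the drawing shows. The reactant is `CC(=O)O[C:5]([CH2:7][O:8][CH:4]=[CH2:6])=[CH2:9]`. O8 is an ether oxygen that joins two pieces. On one side it carries a vinyl group, C4 doubly bound to the terminal methylene C6. On the other side it is bound to the methylene C7, which sits on C5, and C5 is doubly bound to the terminal methylene C9. C5 also bears the acetate, attached through its oxygen. Counting along the chain we have C6, C4, O8, C7, C5, C9: six atoms with a double bond at each end.

The product is `CC(=O)O[C:5](=[CH2:7])[CH2:9][CH2:6][CH:4]=[O:8]`. To get there C6-C9 forms and O8-C7 breaks. C4-O8 rises to a double bond, giving an aldehyde, and C7-C5 rises to a double bond. C6-C4 drops to a single bond, and C5-C9 drops to a single bond. The acetate stays on C5 throughout. At the transition state the reacting atoms form a ring of six atoms, a chair.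

What would one expect from the structures alone? The forecaster reasoned that the acetate oxygen on C5 would act as a donor and would steady positive character at C5 and C7 as the carbon-oxygen bond loosens, but this premise is mistaken: an allyl unit carries such charge on its ends, here C7 and C9, not on the middle carbon C5 or the group it bears. From that premise the forecaster expected a barrier a little under that of the unsubstituted parent ether. The forecaster thought that the oxygen lone pairs and the allyl-type delocalisation should ease the cleavage, so that O8-C7 would change before C6-C9. The forecaster argued that the gain of a carbonyl group should push the transition state toward the reactant side, but it judged that with so many bonds changing the transition state would be central. The forecaster pictured a single transition state with no intermediate, so the path would run in one stage.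

Now we walk the path. Two conventions: bond orders are Wiberg bond orders in the IAO basis, and barriers are counted from the minimum at the reactant end of the path; unless something else is named they are given in electronic energy, in the gas phase, at B3LYP-D3(BJ)/def2-SVP.

We look at the two ends of the chain and at the ether link near the start of the stretch: at 2% of the stretch of the path in which the bonds change the electronic energy at B3LYP-D3(BJ)/def2-SVP in the gas phase is 12.5 kcal/mol above the minimum at the reactant end of the path, with C6-C9 at 2.66 Å (bond order 0.05), O8-C7 at 1.47 Å (0.89).

How high is the top? The path's summit is a 27.4 kcal/mol barrier in electronic energy above the minimum at the reactant end of the path at B3LYP-D3(BJ)/def2-SVP in the gas phase. Single points on the same geometries yield a 33.0 kcal/mol barrier in electronic energy above the minimum at the reactant end of the path at ωB97M-V/def2-TZVP//B3LYP-D3(BJ)/def2-SVP in the gas phase. On the height, the blind forecast of 27.0 kcal/mol for the barrier in electronic energy above the minimum at the reactant end of the path at B3LYP-D3(BJ)/def2-SVP in the gas phase lies 0.4 kcal/mol under the calculated value and counts as a hit.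

Where is that summit? The transition state lies at 41% of the stretch of the path in which the bonds change. The blind forecast that the transition state would be central holds: judged by how far the bond changes have come, the transition state is central.

Next we ask about the two sigma bonds. O8-C7 is half changed at 40% of the stretch of the path in which the bonds change, and C6-C9 is half changed at 53% of that stretch. As for the sequence, the blind forecast that O8-C7 would change before C6-C9 along the path has the numbers leaning in its favour: they put O8-C7 ahead, though not by enough on every measure for a firm call.

We then go to the product end and look at the same two distances: at 98% of the stretch of the path in which the bonds change the electronic energy at B3LYP-D3(BJ)/def2-SVP in the gas phase is 4.7 kcal/mol below the minimum at the reactant end of the path, with C6-C9 at 1.62 Å (bond order 0.93), O8-C7 at 2.41 Å (0.04).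

That leaves the shape of the whole passage: the blind forecast that the path would run in one stage holds: along the path the bonds change in one stage.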